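Which bonds have to be made and broken in `C[S@@:3]([CH2:4][C:9](c1ccncc1)=[CH2:1])=[O:2]>>C[S:3][O:2][CH2:1][C:9](c1ccncc1)=[CH2:4]`, and what barrier does the step carry?

C1-O2 has to be made and C4-S3 has to be broken. The step drawn here, read from left to right, is a [2,3]-sigmatropic rearrangement of an allylic sulfoxide or selenoxide (the Mislow-Evans type). Start with the reactant, `[CH2:1]=[C:9]([CH2:4][S@:3](C)=[O:2])c1ccncc1`. S3 is the sulfur of a sulfoxide: it bears a methyl group, the doubly bonded oxygen O2 and the methylene carbon C4, and the drawing gives it a defined configuration. C4 is joined to C9, an alkene carbon whose double bond runs to C1, a terminal methylene carbon. C9 also bears a pyridine ring, a six-membered ring with one nitrogen, attached through the ring carbon para to that nitrogen. The methyl group on S3 and the pyridine ring on C9 are the only substituents at the reacting atoms; C1 and C4 each carry two hydrogens.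

Now read across the arrow. C1-O2 forms and C4-S3 breaks. C9-C4 rises to a double bond, C1-C9 drops to a single bond, and S3-O2 drops to a single bond. In the product, `[CH2:4]=[C:9]([CH2:1][O:2][S:3]C)c1ccncc1`, O2 is a bridge between S3 and C1, C4 is now the terminal methylene carbon of the alkene, and S3 has two neighbours, the methyl group and O2, with no configuration drawn. At the saddle point the reacting atoms C1, O2, S3, C4 and C9 form a ring of five atoms.

Gas phase, electronic energies, barriers from the reactant at its lowest located minimum; the geometries come from B3LYP-D3(BJ)/def2-SVP. 23.6 kcal/mol at M06-2X/def2-TZVP, 24.3 kcal/mol at ωB97M-V/def2-TZVP: this step's barrier moves by +0.7 kcal/mol between the two. That move has a median of +0.4 kcal/mol in its class (99 steps computed alike) and runs from -0.2 kcal/mol to +1.0 kcal/mol in eight of ten: this step lies inside that span. A small median move, +0.4 kcal/mol: what counts on a next step of this class computed alike is the allowance, 0.6 kcal/mol around the barrier at M06-2X/def2-TZVP with the median added: it held in eight of ten or more of these steps. This step's own sum, 24.0 kcal/mol, misses its barrier at ωB97M-V/def2-TZVP by 0.3 kcal/mol: within the allowance; with nothing added the two barriers lie 0.7 kcal/mol apart; this step is itself among the 99 steps counted.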